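Let us start with what the board already tells us. We draw the two partners with their labels: the ylide `C/[N+:9]([CH2-:4])=[CH:3]/C` and the alkyne `CCCC[C:6]#[CH:7]`. In the ylide, C3 carries a methyl group and a hydrogen and stands double-bonded to N9. C4 is a bare methylene end with the formal negative charge, and N9 carries the formal positive charge along with its own methyl group. In the alkyne, C6 carries the butyl chain, C7 carries a hydrogen, and the two are joined by a triple bond.

Each end of the ylide can meet each end of the alkyne, so we have a fork with two new bonds on either branch. On the substituted carbon at unsubstituted carbon path, `C/[N+:9]([CH2-:4])=[CH:3]/C.CCCC[C:6]#[CH:7]>>CCCC[C:6]1=[CH:7][C@@H:3](C)[N:9](C)[CH2:4]1`, C3-C7 and C4-C6 form. On the substituted carbon at substituted carbon path, `C/[N+:9]([CH2-:4])=[CH:3]/C.CCCC[C:6]#[CH:7]>>CCCC[C:6]1=[CH:7][CH2:4][N:9](C)[C@@H:3]1C`, C3-C6 and C4-C7 form. Both products hold a ring of five atoms. In both, C3-N9 drops to a single bond, and C6 and C7 end up joined by a double bond.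

Which branch should we bet on? The forecaster reasoned that the methyl group on C3 and the butyl chain on C6 would be pushed against each other in the forming ring on the substituted carbon at substituted carbon path. It reasoned that the rival path would spread these two groups across the ring. The forecaster argued that the alkyne should have its larger acceptor coefficient on C7, which is probably mistaken, as an alkyl group tends to make it slightly larger on the substituted carbon, C6. It reasoned that the methyl group should slightly raise the donor character at C3 (probably also mistaken, as that methyl tends to make C4 the better donor end), and, from these premises, that the better orbital match would place C3 on C7. The forecaster expected that the substituted carbon at unsubstituted carbon path would have the lower barrier.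

Here the level is ωB97M-V/def2-TZVP//B3LYP-D3(BJ)/def2-SVP in the gas phase, energies are told in electronic energy and a barrier is measured from the separated molecules, save where something else is named. On the two barriers, the blind forecast that the substituted carbon at unsubstituted carbon path would have the lower barrier does not hold: the barrier in electronic energy above the separated molecules at ωB97M-V/def2-TZVP//B3LYP-D3(BJ)/def2-SVP in the gas phase on the substituted carbon at substituted carbon path, 2.7 kcal/mol, and that on the substituted carbon at unsubstituted carbon path, 2.9 kcal/mol, are about the same.

Now we walk each path out to its saddle point. On each path the reacting atoms form a ring of five atoms at the transition state. For progress along a bond we need a yardstick: by bond order is meant the Wiberg bond order in the IAO basis, at B3LYP-D3(BJ)/def2-SVP.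

We take the substituted carbon at unsubstituted carbon path and watch its two new bonds. The optimised structure has lengths of 2.48 Å for C3-C7 and 2.48 Å for C4-C6 at the transition state of the substituted carbon at unsubstituted carbon path. Turning to bond order, C3-C7 has made 21% of its change in bond order, and C4-C6 has made 21% of its change in bond order. At the transition state of the substituted carbon at unsubstituted carbon path, C4-C6 and C3-C7 are about equally far along.

Now the rival path, with its own pair of new bonds on the board. Its saddle point has lengths of 2.48 Å for C3-C6 and 2.48 Å for C4-C7 at the transition state of the substituted carbon at substituted carbon path. In bond order, C3-C6 has made 20% of its change in bond order, and C4-C7 has made 21% of its change in bond order. At the transition state of the substituted carbon at substituted carbon path, C4-C7 and C3-C6 are about equally far along.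

Placing the two saddle points side by side on the reaction coordinate, the transition state is early in both paths.

We set the two barriers next to each other: the barrier in electronic energy above the separated molecules at ωB97M-V/def2-TZVP//B3LYP-D3(BJ)/def2-SVP in the gas phase of the substituted carbon at unsubstituted carbon path and that of the substituted carbon at substituted carbon path lie 0.2 kcal/mol apart, which counts as about the same. The substituted carbon at substituted carbon path and the substituted carbon at unsubstituted carbon path lie too close to name a winner.

Next we turn to the two ring products. What do they come to? The reaction energy in electronic energy between the separate, relaxed molecules of the two sides at ωB97M-V/def2-TZVP//B3LYP-D3(BJ)/def2-SVP in the gas phase on the substituted carbon at substituted carbon path, -84.9 kcal/mol, and that on the substituted carbon at unsubstituted carbon path, -84.6 kcal/mol, are about the same.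

We end the board with a second pair of barriers: the barrier in electronic energy above the separated molecules at B3LYP-D3(BJ)/def2-SVP in the gas phase on the substituted carbon at substituted carbon path, 0.1 kcal/mol, and that on the substituted carbon at unsubstituted carbon path, 0.3 kcal/mol, are about the same.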